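How high is the barrier when this ketene meets this aldehyde, and which bonds change on the way?

Begin with the groups at the reacting atoms, as the reaction is drawn: `C[C:9](C)=[C:5]=O.Fc1cc(F)cc([CH:4]=[O:3])c1>>C[C:9]1(C)[C:5](=O)[O:3][C@H:4]1c1cc(F)cc(F)c1`. As drawn, from left to right, this step is a [2+2] cycloaddition of a ketene with a carbonyl compound to a beta-lactone.

One partner is the ketene `C[C:9](C)=[C:5]=O`. Its chain of atoms runs from C9 through C5 to an oxygen atom, with a double bond at each link. C9 carries two methyl groups and no hydrogen. C5 carries nothing beyond C9 and that oxygen atom, which has no label and stays double-bonded to C5 on both sides of the arrow.

The other partner is the aldehyde `[O:3]=[CH:4]c1cc(F)cc(F)c1`. Its carbonyl carbon C4 carries one hydrogen and a benzene ring, and O3 is double-bonded to C4 and bears nothing else. The benzene ring has two fluorine atoms, each meta to the ring carbon attached to C4. The fluorine atoms and the methyl groups take no part in the bond changes.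

Now the bonds. Two bonds form, each joining an atom of the ketene to an atom of the aldehyde. C9-C4 forms between the carbon with the two methyl groups and the carbonyl carbon. C5-O3 forms between the carbon that carries the ketene oxygen and the carbonyl oxygen. In the ketene, C9-C5 drops to a single bond. In the aldehyde, C4-O3 drops to a single bond.

The product is `C[C:9]1(C)[C:5](=O)[O:3][C@H:4]1c1cc(F)cc(F)c1`, whose new feature is a four-membered lactone ring of three carbon atoms and one oxygen atom. In it, C9 bears its two methyl groups between C4 and C5, C5 is the carbonyl carbon of the lactone, O3 links C5 to C4, and C4 keeps its hydrogen and benzene ring and is drawn as a stereocentre.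

Counted from the separated molecules; in this class two molecules meet at the saddle point; all at B3LYP-D3(BJ)/def2-SVP, geometries and harmonic frequencies too, as ideal gases at 298.15 K and 1 atm each. Added here are the changes in zero-point energy and thermal enthalpy and the entropy term, which is minus the temperature times the change in entropy. 20.3 kcal/mol in electronic energy, 33.6 kcal/mol in free energy: a correction of +13.3 kcal/mol. The entropy term alone comes to +13.1 kcal/mol: at the saddle point two molecules move as one unit, and free motion has turned into vibration. Four in five of 380 counted reactions of the class show a correction from +13.6 kcal/mol to +15.1 kcal/mol, median +14.2 kcal/mol; here it lies under that range. Among these reactions a correction of +14.2 kcal/mol brought the electronic barrier to the one in free energy, within a margin of 0.9 kcal/mol, in at least four cases in five. For this reaction the sum is 34.5 kcal/mol, the computed barrier 33.6 kcal/mol: a gap of 0.9 kcal/mol, inside the margin; the margin is the longer of that range's two sides from the median, so a reaction beyond the end nearer the median can still lie inside it.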